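In this case the forecaster could see the drawn structures, the bonds that change, the level and the medium; it could see no number of the calculation, neither energy nor distance nor bond order. The step under discussion is `COC(=O)O[C:8]1=[C:9](OC)[CH2:6][N:2]=[N:7][CH2:5]1>>COC(=O)O[C:8]([C:9](OC)=[CH2:6])=[CH2:5].[N:2]#[N:7]`. As drawn, from left to right, this step is a retro-Diels-Alder loss of dinitrogen from a 3,6-dihydropyridazine to a diene.

The starting material is a six-membered ring. Going round it, one meets C8, C9, C6, N2, N7 and C5. A double bond joins C8 to C9 and another joins N2 to N7, while C5 and C6 are methylene carbons, each bonded to one nitrogen. The carbonate ester group stands on C8 and the methoxy group on C9. Two bonds break, C6-N2 and C5-N7. The two nitrogens then leave as dinitrogen, C6-C9 rises to a double bond, C8-C5 rises to a double bond and C9-C8 drops to a single bond, so the four carbons end as an open diene with both oxygen groups on its inner carbons.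

The forecaster reasoned that the driving force would be very large, since a triple-bonded dinitrogen molecule would be created. The transition state should therefore come early on the path. Both breaking bonds were expected to be stretched only moderately beyond their normal length, short of the near-separated distances of a late transition state. The forecaster argued that a cyclic azo compound of this type should lose dinitrogen readily, and that the two oxygen substituents should make the barrier a little lower still.

The energies come next. Barriers are counted from the minimum at the reactant end of the path; unless something else is named they are given in electronic energy, in the gas phase, at PBE0-D3(BJ)/def2-TZVP//B3LYP-D3(BJ)/def2-SVP. The step as a whole comes out with a reaction energy in electronic energy between the minima at the two ends of the path at PBE0-D3(BJ)/def2-TZVP//B3LYP-D3(BJ)/def2-SVP in the gas phase that comes to -34.1 kcal/mol. For the climb itself, on the geometries optimised at B3LYP-D3(BJ)/def2-SVP, the saddle point's and those of the minima on both sides, the barrier in electronic energy above the minimum at the reactant end of the path in the gas phase comes to 9.0 kcal/mol at B3LYP-D3(BJ)/def2-SVP, 11.4 kcal/mol at M06-2X/6-31G(d), 10.9 kcal/mol at M06-2X/def2-TZVP, 11.6 kcal/mol at ωB97M-V/def2-TZVP and 11.0 kcal/mol at PBE0-D3(BJ)/def2-TZVP. The blind forecast of 22.0 kcal/mol for the barrier in electronic energy above the minimum at the reactant end of the path at PBE0-D3(BJ)/def2-TZVP//B3LYP-D3(BJ)/def2-SVP in the gas phase was 11.0 kcal/mol too high.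

The distances follow, one bond at a time. On the C6 side the calculation places a C6-N2 distance of 1.50 Å at the reactant end of the path and a C6-N2 distance of 1.84 Å at the transition state. The forecast of 2.10 Å for C6-N2 was 0.26 Å too long. On the C5 side the optimised structures have a C5-N7 distance of 1.50 Å at the reactant end of the path and a C5-N7 distance of 1.76 Å at the transition state. The forecast of 2.15 Å for C5-N7 was 0.39 Å too long. Set side by side, C6-N2 at the transition state, 1.84 Å, is longer than C5-N7, 1.76 Å.

The saddle point itself has a single imaginary frequency of 522i cm-1. In that motion, C6-N2 makes up 53% of the stretching of the two breaking bonds in the imaginary mode, and C5-N7 makes up 47% of the stretching of the two breaking bonds in the imaginary mode.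

What remains is how far the electronic structure has moved on the way over the barrier. The bond orders are of Wiberg's kind, in the IAO basis and the charges are IAO charges, at B3LYP-D3(BJ)/def2-SVP. The bonds under cleavage show a C6-N2 bond order of 0.60 at the transition state and a C5-N7 bond order of 0.65. Within the carbon chain the calculation has a C6-C9 bond order of 1.24, a C8-C5 bond order of 1.23 and a C9-C8 bond order of 1.44. The departing nitrogens share an N7-N2 bond order of 2.32. For the atoms themselves, the calculation assigns a charge of -0.09 e on N7 at the reactant end of the path and a charge of -0.06 e on N7 at the transition state. The neighbouring nitrogen has a charge of -0.10 e on N2 at the reactant end of the path and a charge of -0.07 e on N2 at the transition state.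

Along the path the bonds change in one stage. C6-N2 has made 38% of its change in bond order at the transition state, and C5-N7 has made 33% of its change in bond order. C6-N2 and C5-N7 are about equally far along at the transition state. The two breaking bonds have made 35% of their change in bond order on average at the transition state. The blind forecast that the transition state would be early holds: the transition state is early. PBE0-D3(BJ)/def2-TZVP puts this step's reaction energy too high: on the same geometries ωB97M-V/def2-TZVP gives -43.7 kcal/mol.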